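The question: for `CC(=O)[C:5]1=[CH:4][CH2:8][S:6](=O)(=O)[C:7]1(C)C>>CC(=O)[C:5]([CH:4]=[CH2:8])=[C:7](C)C.O=[S:6]=O`, which bonds change, what does the transition state look like, and how high is the barrier?

Two bonds break, C8-S6 and C7-S6. On the way to the drawn product, C8-C4 rises to a double bond, C5-C7 rises to a double bond, and C4-C5 drops to a single bond. The reactant is a five-membered ring. C5 bears the acetyl group, C7 bears two methyl groups, C4 bears one hydrogen, C8 is a methylene, and S6 bears two oxygens. As drawn, from left to right, this step is a cheletropic loss of sulfur dioxide from a 3-sulfolene to a diene.

Do the two bonds to sulfur part in one motion or one after the other, and does the path pass through an intermediate? The path runs in one stage. Along the path C7-S6 and C8-S6 change together. The starting structure has a C8-S6 distance of 1.84 Å at the reactant end of the path and a C7-S6 distance of 1.89 Å. The optimised saddle point has C8-S6 at 2.37 Å and C7-S6 at 2.39 Å at the transition state.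

How far have the bonds come there? Here by bond order is meant the Wiberg bond order in the IAO basis, by charge the IAO charge, at B3LYP-D3(BJ)/def2-SVP. In the calculation, the two breaking bonds have made 60% of their change in bond order on average at the transition state. The carbon chain has C8-C4 with a bond order of 1.43 and C5-C7 with a bond order of 1.27, beside C4-C5 with a bond order of 1.42. Where between reactant and product does this structure lie? This is a late transition state.

Which way does charge move as the sulfur leaves the carbon atoms? The sulfur carries 1.88 e on S6 at the reactant end of the path and 1.48 e on S6 at the transition state. Its neighbour in the ring, the carbon with the two methyl groups, carries -0.11 e on C7 at the reactant end of the path and 0.05 e on C7 at the transition state.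

How high is the climb, and where does the step end? For the energies, unless the sentence names something else, read every energy as enthalpy at PBE0-D3(BJ)/def2-TZVP on geometries from B3LYP-D3(BJ)/def2-SVP in the gas phase and every barrier as measured from the reactant at its lowest located minimum. The calculation gives a barrier that comes to 34.7 kcal/mol in enthalpy above the reactant at its lowest located minimum at PBE0-D3(BJ)/def2-TZVP//B3LYP-D3(BJ)/def2-SVP in the gas phase. The step closes with a reaction energy of 26.9 kcal/mol in enthalpy between the separate, relaxed molecules of the two sides at PBE0-D3(BJ)/def2-TZVP//B3LYP-D3(BJ)/def2-SVP in the gas phase.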